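In the alkene of `COC(=O)[C:5](CO)=[CH2:6].FC(F)(F)[C:8](=[O:9])[O:10][OH:3]>>COC(=O)[C@:5]1(CO)[CH2:6][O:3]1.FC(F)(F)[C:8]([OH:9])=[O:10]`, C5 carries a methyl ester group and a hydroxymethyl group, while C6 is a methylene end with two hydrogens.

The step drawn here, read from left to right, is an epoxidation of an alkene by a peracid (the Prilezhaev reaction).

The left side holds two molecules. The alkene `[CH2:6]=[C:5](CO)C(=O)OC` is at once an ester and an alcohol. The oxidant `[O:9]=[C:8]([O:10][OH:3])C(F)(F)F` is trifluoroperacetic acid: C8 bears a trifluoromethyl group, a doubly bonded O9 and a singly bonded O10, and O10 is joined to O3, which carries H3. The right side holds the epoxide `COC(=O)[C@:5]1(CO)[CH2:6][O:3]1` and trifluoroacetic acid `[O:10]=[C:8]([OH:9])C(F)(F)F`. Three bonds are new on the product side. C6-O3 and C5-O3 form and close a three-membered ring of C5, C6 and O3, and H3-O9 forms on the acid. Two bonds are gone. O3-O10 breaks, and O3 passes from O10 to C5 and C6. O3-H3 breaks, and H3 passes from O3 to O9. C6-C5 drops to a single bond. At the acid end, C8-O9 drops to a single bond and O10-C8 rises to a double bond. In the epoxide, C5 bears four different partners, namely O3, C6, the ester carbon and the hydroxymethyl carbon, and the product is drawn as one configuration at that centre.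

All energies are electronic energies in the gas phase; each reaction energy is taken between the separate, relaxed molecules of the two sides; one set of geometries, optimised at B3LYP-D3(BJ)/def2-SVP, serves both levels. For this step the calculation gives a reaction energy of -50.0 kcal/mol at B3LYP-D3(BJ)/def2-SVP and of -46.8 kcal/mol at B3LYP-D3(BJ)/def2-TZVP; that is a shift of +3.2 kcal/mol. Among the 503 steps counted for this class, shifts run from +2.3 kcal/mol to +3.4 kcal/mol in eight cases of ten, with a median of +2.8 kcal/mol; among those counted, this step lies inside that span. For a further step in this class, add 2.8 kcal/mol to the value at B3LYP-D3(BJ)/def2-SVP, and the result estimates that step's reaction energy at B3LYP-D3(BJ)/def2-TZVP, allowing 0.6 kcal/mol (how far that span reaches from its median); such a margin covers the move from one level to the other and says nothing of the error left at the second. Worked on this step, -50.0 kcal/mol plus 2.8 kcal/mol makes -47.2 kcal/mol; the calculation at B3LYP-D3(BJ)/def2-TZVP has -46.8 kcal/mol, a gap of 0.4 kcal/mol, inside the margin.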